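Bonds to track in `C[N:5](C)[C:4][CH2:6]F>>C[N:5](C)/[CH:4]=[CH:6]\F`: H6-C4 is the new bond, and H6-C6 is lost. The step drawn here, read from left to right, is a 1,2-shift of hydrogen in a singlet carbene.

Left side: the carbene, a neutral molecule with C4 as its carbene carbon. C4 is drawn with two neighbours, N5 and C6, and carries no hydrogen. N5 is the nitrogen of a dimethylamino group. C6 is a saturated carbon bearing a fluorine, H6 and a second hydrogen; this fluoromethyl group is the other substituent on C4. Right side: a neutral alkene, an isomer of the carbene, with a dimethylamino group at one end of the double bond and a fluorine at the other. H6 passes from C6 to C4, and C6-C4 rises to a double bond. In the product, C4 carries N5 and the former H6, C6 carries the fluorine and one hydrogen, and N5 and the fluorine are drawn cis across the double bond.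

Electronic energies in the gas phase are used throughout; both levels are run on one set of geometries, from B3LYP-D3(BJ)/def2-SVP; a reaction energy is the difference between the reactant and the product, each at its lowest located minimum. The reaction energy of this step is -27.2 kcal/mol at M06-2X/def2-TZVP, -25.4 kcal/mol at ωB97M-V/def2-TZVP, a shift of +1.8 kcal/mol. Among the 117 steps counted for this class, the shift has its median at +2.5 kcal/mol; +1.8 kcal/mol to +3.1 kcal/mol holds eight of ten; among those counted, this step lies at the lower end of that span. As to a further step of the class, add 2.5 kcal/mol to the value at M06-2X/def2-TZVP, and the result estimates that step's reaction energy at ωB97M-V/def2-TZVP; 0.7 kcal/mol is the margin, that span's farthest reach from its median; that margin is on the change of level alone. On this step: -27.2 kcal/mol plus 2.5 kcal/mol gives -24.7 kcal/mol; at ωB97M-V/def2-TZVP the calculation gives -25.4 kcal/mol, a gap of 0.7 kcal/mol, inside the margin.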